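The bonds at issue are read from the drawn reaction, `C[C:2]1=[CH:8][C:5](=O)[C@:9]1(C)C1CC1>>C/[C:2]([CH:8]=[C:5]=O)=[C:9](\C)C1CC1`. C5-C9 breaks, and no bond forms between atoms that were apart in the reactant. C5-C8 rises to a double bond, C2-C9 rises to a double bond as well, and C8-C2 drops to a single bond. The carbon-oxygen bond is drawn double on both sides, and in the product C5 carries two double bonds, one to C8 and one to the oxygen. The reactant holds a four-membered ring, and this ring is gone in the product. The cyclopropyl ring on C9 and the methyl groups on C2 and C9 are drawn unchanged. C9 is a stereocentre in the reactant and a carbon of a double bond in the product.

The step drawn here, read from left to right, is an electrocyclic ring opening of a cyclobutenone to a vinylketene.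

How high does the saddle point of this step lie above the reactant? How far does that height depend on the method applied to fixed geometries? What happens to it in a continuum medium? And where does the product lie relative to the reactant? One saddle point carries several numbers that may be called its barrier, and each of them is a statement about one kind of energy, one zero, one method and one medium. A convention therefore comes before any value.

Energies are given in electronic energy at ωB97M-V/def2-TZVP//B3LYP-D3(BJ)/def2-SVP in the gas phase, unless something else is named, and a barrier is counted from the reactant at its lowest located minimum. On that footing, the step faces a barrier of 32.7 kcal/mol in electronic energy above the reactant at its lowest located minimum at ωB97M-V/def2-TZVP//B3LYP-D3(BJ)/def2-SVP in the gas phase.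

The saddle point and the minima now stay where they are, and only the method applied to them changes. On the geometries optimised at B3LYP-D3(BJ)/def2-SVP, the saddle point's and those of the minima on both sides, the barrier in electronic energy above the reactant at its lowest located minimum in the gas phase comes to 29.4 kcal/mol at B3LYP-D3(BJ)/def2-SVP, 30.4 kcal/mol at PBE0-D3(BJ)/def2-TZVP, 33.0 kcal/mol at ωB97X-D/def2-TZVP and 32.7 kcal/mol at ωB97M-V/def2-TZVP. One pair among these can be stated as a shift: in electronic energy in the gas phase, the change from B3LYP-D3(BJ)/def2-SVP to ωB97X-D/def2-TZVP//B3LYP-D3(BJ)/def2-SVP raises the barrier, counted from the reactant at its lowest located minimum, by 3.7 kcal/mol.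

The medium comes last, with two solvents, each under two continuum models. For the one solvent, going from the gas phase to a conductor-like polarizable continuum model of acetonitrile at B3LYP-D3(BJ)/def2-SVP, in electronic energy, raises the barrier, counted from the reactant at its lowest located minimum, by 1.4 kcal/mol, and going from the gas phase to the SMD (solvation model based on density) continuum model of acetonitrile at B3LYP-D3(BJ)/def2-SVP, in electronic energy, raises the barrier, counted from the reactant at its lowest located minimum, by 1.5 kcal/mol. For the other, going from the gas phase to a conductor-like polarizable continuum model of toluene at B3LYP-D3(BJ)/def2-SVP, in electronic energy, moves the barrier, counted from the reactant at its lowest located minimum, by 0.8 kcal/mol, which counts as about the same, and going from the gas phase to the SMD (solvation model based on density) continuum model of toluene at B3LYP-D3(BJ)/def2-SVP, in electronic energy, moves the barrier, counted from the reactant at its lowest located minimum, by 0.8 kcal/mol, which counts as about the same.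

That leaves the far end of the path, the product with its open chain. The step shows a reaction energy in electronic energy between the minima at the two ends of the path at B3LYP-D3(BJ)/def2-SVP in the gas phase that comes to 0.6 kcal/mol. It also shows a reaction energy in electronic energy between the minima at the two ends of the path at ωB97M-V/def2-TZVP//B3LYP-D3(BJ)/def2-SVP in the gas phase that comes to 3.4 kcal/mol.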